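Question: in the reaction `c1cncc([C:9](/[CH:4]=[CH:8]\[CH:6]=[CH2:5])=[CH2:7])c1>>c1cncc([C:9]2=[CH:4][CH:8]=[CH:6][CH2:5][CH2:7]2)c1`, which bonds change, between which atoms, and what does each reacting atom carry?

As drawn, the one substituent on the reacting chain is a pyridine ring, bonded to C9 through the ring carbon meta to its nitrogen. C9 is an inner carbon of the chain. Next to it stand C7, a methylene end with two hydrogens, and C4, which bears one hydrogen. C8 and C6 also bear one hydrogen each, and C5 is the other methylene end. The reactant is an open-chain triene whose six carbons run in the order C7, C9, C4, C8, C6, C5, with double bonds at C7-C9, C4-C8 and C5-C6. The C4-C8 double bond is drawn cis, with C9 and C6 on the same side.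

The step drawn here, read from left to right, is a 6 pi electrocyclic ring closure.

The two methylene ends are the atoms that join: C5-C7 forms, and this one new bond closes the chain on itself. Each of the three double bonds of the chain changes as well. C9-C7 drops to a single bond, C8-C4 drops to a single bond, and C5-C6 drops to a single bond. C4-C9 rises to a double bond, and C6-C8 rises to a double bond. No bond breaks: every pair of atoms bonded in the reactant stays bonded. No bond of the pyridine ring stands among those that change.

The product is a cyclohexadiene, a six-membered carbon ring in which C5 and C7 are neighbouring methylene groups, and C9 is a ring carbon carrying the pyridine ring and a double bond to C4.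

On geometries from B3LYP-D3(BJ)/def2-SVP throughout: electronic energies in the gas phase, with barriers from the reactant at its lowest located minimum.

The barrier of this step: 26.7 kcal/mol at M06-2X/def2-TZVP; 26.9 kcal/mol at ωB97M-V/def2-TZVP; the move, +0.2 kcal/mol.

Its class, 171 steps computed alike, has a median of -0.4 kcal/mol for that change, with eight of ten from -1.0 kcal/mol to +0.2 kcal/mol: this step lies at the upper edge of that span.

Between M06-2X/def2-TZVP and ωB97M-V/def2-TZVP the class's median move is small, -0.4 kcal/mol: on a next step of this class computed alike it is the allowance that counts: 0.6 kcal/mol around the barrier at M06-2X/def2-TZVP with the median added, as in eight of ten or more of these steps.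

Held against this step: the sum, 26.3 kcal/mol, lies 0.6 kcal/mol from the barrier at ωB97M-V/def2-TZVP, 26.9 kcal/mol: inside the allowance.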